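`[N-:1]=[N+:9]=[O:4].O=C(OCc1ccccc1)[CH:7]=[CH2:8]`

Five atoms take part in the bond changes, and at the saddle point they make up a ring of five: N1, N9 and O4 from the three-atom partner `[N-:1]=[N+:9]=[O:4]`, and C7 and C8 from the acrylate `O=C(OCc1ccccc1)[CH:7]=[CH2:8]`. C7 is the alkene carbon that carries the benzyl ester group; C8 is the methylene end. Reading the drawn structures, O4-C7 forms and N1-C8 forms, while C7-C8 and N9-O4 each drop to a single bond. What comes out is `O=C(OCc1ccccc1)[C@@H:7]1[O:4][N:9]=[N:1][CH2:8]1`, with the ester group on the carbon next to the ring oxygen. The acrylate is s-cis in the transition state.

As someone who only wants to know how much to make of a quoted barrier, I have two questions. How high is the climb to this saddle point? And how does the number depend on the level that is named with it? The convention comes before any value: unless something else is named, an energy here is an electronic energy at B3LYP-D3(BJ)/def2-SVP in the gas phase, and a barrier is counted from the separated molecules. The structures of the saddle point and of the minima on both sides were all optimised there, and every other level is a single-point energy on those structures.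

For the climb itself, the geometry's own level yields a barrier in electronic energy above the separated molecules at B3LYP-D3(BJ)/def2-SVP in the gas phase that comes to 23.1 kcal/mol. The balance between the two sides is a reaction energy of -4.2 kcal/mol in electronic energy between the separate, relaxed molecules of the two sides at B3LYP-D3(BJ)/def2-SVP in the gas phase.

Now the other levels, one name at a time. Keeping the basis set and changing the functional leads to a barrier in electronic energy above the separated molecules at PBE0-D3(BJ)/def2-SVP//B3LYP-D3(BJ)/def2-SVP in the gas phase that comes to 23.0 kcal/mol. Against the starting value, going from B3LYP-D3(BJ)/def2-SVP to PBE0-D3(BJ)/def2-SVP//B3LYP-D3(BJ)/def2-SVP, in electronic energy in the gas phase, moves the barrier, counted from the separated molecules, by 0.1 kcal/mol, which counts as about the same. The next basis set under that same name brings a barrier in electronic energy above the separated molecules at PBE0-D3(BJ)/def2-TZVP//B3LYP-D3(BJ)/def2-SVP in the gas phase that comes to 25.1 kcal/mol. Here going from B3LYP-D3(BJ)/def2-SVP to PBE0-D3(BJ)/def2-TZVP//B3LYP-D3(BJ)/def2-SVP, in electronic energy in the gas phase, raises the barrier, counted from the separated molecules, by 2.0 kcal/mol. The reaction energy there is a reaction energy of -7.2 kcal/mol in electronic energy between the separate, relaxed molecules of the two sides at PBE0-D3(BJ)/def2-TZVP//B3LYP-D3(BJ)/def2-SVP in the gas phase.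

Then comes a barrier in electronic energy above the separated molecules at M06-2X/6-311+G(d,p)//B3LYP-D3(BJ)/def2-SVP in the gas phase that comes to 27.9 kcal/mol. In this case going from B3LYP-D3(BJ)/def2-SVP to M06-2X/6-311+G(d,p)//B3LYP-D3(BJ)/def2-SVP, in electronic energy in the gas phase, raises the barrier, counted from the separated molecules, by 4.8 kcal/mol. One level is still left, and it has a barrier in electronic energy above the separated molecules at ωB97X-D/def2-TZVP//B3LYP-D3(BJ)/def2-SVP in the gas phase that comes to 30.7 kcal/mol. For this one, going from B3LYP-D3(BJ)/def2-SVP to ωB97X-D/def2-TZVP//B3LYP-D3(BJ)/def2-SVP, in electronic energy in the gas phase, raises the barrier, counted from the separated molecules, by 7.6 kcal/mol.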